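A: The problem as set. Take `[H]/N=[C:8](/NN/[C:1](C)=[N:2]\[H])[NH2:3]>>[H]/N=[C:8]1/NN[C:1](C)([NH2:3])[NH:2]1`, an open chain that closes to one cyclic molecule in a single step. How high is the barrier, and what is the reaction energy? On the convention: barriers are counted from the reactant as the data set optimised it on its own; unless something else is named they are given in electronic energy, in the gas phase, at B3LYP-D3/TZVP.
The energies are the RGD1 data set's own, at B3LYP-D3/TZVP; the set assigned the saddle point to this reaction with a trained classifier and reports no path followed from it at a DFT level; bond orders and charges are ours, at B3LYP-D3(BJ)/def2-SVP on the data set's geometries.

B: What do the drawn structures say about the bonds?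

A: In the reactant N3 is the amino nitrogen on C8, and N2 is the imine nitrogen on C1, which also carries the methyl group. A hydrazine unit links the two carbons. In the product the amino group sits on C1, and N2 is bonded to both carbons. So C1-N3 forms, C8-N2 forms and C8-N3 breaks. C1-N2 drops to a single bond.

B: And the ring?

A: The product ring has five atoms, two carbons and three nitrogens. The reacting atoms C1, N2, C8 and N3 make a ring of four atoms at the transition state.

B: What would one say about the height from the structures alone?

A: The forecaster reasoned that a four-centre shift of a nitrogen over a carbon-nitrogen double bond should be costly. It thought that the remaining nitrogens on the guanidine carbon would ease the departure of the amino group somewhat. The forecaster also argued that the product would not be strongly stabilised, so the barrier was expected to stay high all the same.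

B: And the calculation?

A: For this saddle point the calculation gives a 73.0 kcal/mol barrier in electronic energy at B3LYP-D3/TZVP in the gas phase (above the reactant as the data set optimised it on its own). On the barrier: the blind forecast of 52.0 kcal/mol for the barrier in electronic energy at B3LYP-D3/TZVP in the gas phase (above the reactant as the data set optimised it on its own) was 21.0 kcal/mol too low.

B: What about the two sides against each other?

A: The calculation gives a reaction energy of 4.7 kcal/mol in electronic energy at B3LYP-D3/TZVP in the gas phase (between the molecules of the two sides, each as the data set optimised it on its own). For the way back it gives a reverse barrier of 68.3 kcal/mol in electronic energy at B3LYP-D3/TZVP in the gas phase (above the product as the data set optimised it on its own).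

B: Now the geometry. Two nitrogens exchange at C8. How was that pictured?

A: The forecaster pictured an almost even exchange at that carbon. It expected the forming and the breaking bond there to be stretched to roughly equal partial lengths.

B: What does the saddle point show?

A: The calculation gives 1.55 Å for C1-N3 and 2.06 Å for C8-N2 and 1.66 Å for C8-N3 at the transition state. On the forming bond at C8: the forecast of 1.95 Å for C8-N2 was 0.11 Å too short, which counts as a hit. On the breaking bond at C8: the forecast of 1.95 Å for C8-N3 was 0.29 Å too long.

B: Lengths are one measure. What do the bond orders say?

A: A word on definitions: bond orders are Wiberg bond orders in the IAO basis and charges are IAO charges, at B3LYP-D3(BJ)/def2-SVP on the data set's geometries. The calculation then gives a C1-N3 bond order of 0.82 at the transition state and a C8-N2 bond order of 0.38. For the breaking bond it gives a C8-N3 bond order of 0.66, and for the former double bond a C1-N2 bond order of 1.13.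

B: How far has each bond come, as a share of its own change?

A: On the three bonds: C1-N3 has made 82% of its change in bond order, C8-N2 has made 36% of its change in bond order, and C8-N3 has made 42% of its change in bond order. On the two forming bonds: at the transition state, C1-N3 is further along than C8-N2. On the amino nitrogen's two bonds: at the transition state, C8-N3 is less advanced than C1-N3.

B: And where does the saddle point stand overall?

A: As a mean, on average the three forming and breaking bonds stand at 53% of their change in bond order at the transition state, and the saddle point is central. The calculation also gives a synchronicity of 0.73 at the transition state.

B: Do the charges mark out the four reacting atoms?

A: The two carbons carry a charge of 0.33 e on C1 at the transition state and a charge of 0.35 e on C8. The two nitrogens carry a charge of -0.68 e on N2 and a charge of -0.32 e on N3.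

The answer: a barrier of 73.0 kcal/mol in electronic energy at B3LYP-D3/TZVP in the gas phase (above the reactant as the data set optimised it on its own); a reaction energy of 4.7 kcal/mol in electronic energy at B3LYP-D3/TZVP in the gas phase (between the molecules of the two sides, each as the data set optimised it on its own).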